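How high is the barrier for this step? We turn to the drawing: `[Cu:4]<-1(<-[CH2:1]=[CH:5]1C/N=C1/N(CCNc2ccnc3c2ccc(c3)Cl)C(C(=O)S1)=O)([B:3]1OC(C)(C(C)(C)O1)C)<-[P:2](C(C)(C)C)(C(C)(C)C)C(C)(C)C>>[Cu:4](<-[P:2](C(C)(C)C)(C(C)(C)C)C(C)(C)C)[C@@H:5]([CH2:1][B:3]1OC(C)(C(C)(C)O1)C)C/N=C1\SC(C(N1CCNc1c2c(ncc1)cc(cc2)Cl)=O)=O`

In kind, the step is an insertion of an alkene into a copper-boron bond that leaves copper on the inner carbon.

On Cu4 we see a boryl group, its boron B3 held in a pinacol ring, and the terminal alkene C1-C5 held side-on. C5 carries a methylene bearing an imine nitrogen, and the chain beyond it ends in a chloroquinoline. The ligands of Cu4 at the start include tri-tert-butylphosphine. In the drawing C1-B3 forms, and Cu4-B3 and Cu4-C1 break.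

The coordinates and energies were produced by OrbMol v2 (a neural network potential); OrbMol v2 approximates ωB97M-V/def2-TZVPD, and a small network trained at that level on like steps corrected both geometries and energies.

All three points were computed with paired spins, as a singlet.

The forecaster was given the drawing, the kind of step, the method and a note on the starting form, and no number.

The forecaster reasoned that the boryl group on copper donated electrons strongly while its empty boron orbital accepted density from the alkene, and it pictured a compact cyclic migration, with B3 sliding onto the terminal carbon C1 as Cu4 slipped onto the internal carbon C5. It expected the saddle point to show Cu4 moving toward C5, with the alkene bond stretched and pyramidalised. It judged that the strongly donating phosphine made the boryl more nucleophilic, and that its bulk crowded the secondary alkyl forming at C5 while also destabilising the crowded start, offsetting part of that penalty. It reasoned that the allylic methylene with its imine nitrogen withdrew a little electron density, slightly favouring copper at C5 and mildly activating the alkene, whereas the distant heterocycle and quinoline did little. It expected a moderate barrier, somewhat above that of an unhindered carbene-type copper system. It judged the step clearly downhill, with a strong carbon-boron bond and a copper-carbon bond replacing a weak side-on alkene hold and a copper-boron bond, and with strain trimming the gain slightly. It expected Cu4-B3 to stretch only modestly at the saddle point, with boron staying bridged between copper and C1.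

Counting starts at the starting minimum, in gas-phase electronic energy.

We find a saddle point 6.9 kcal/mol above the start.

The barrier rests on a single initial conformer.

The forecast of 14.0 kcal/mol for the barrier turned out 7.1 kcal/mol too high. Zero-point energy is left out of the electronic energies. The end lies 25.7 kcal/mol below the start, and we read a barrier of 32.6 kcal/mol for the way back. For end minus start the forecast was -22.0 kcal/mol, 3.7 kcal/mol too high.

Now we turn to the metal. Cu4-B3 passes from 2.05 Å before the step to 2.07 Å in the transition structure. For Cu4-B3 at the saddle point the guess was 2.14 Å, 0.07 Å too long. Cu4-C1 reads 1.97 Å at the transition state, against 2.21 Å before the step and 2.94 Å after the step. Cu4-C5 passes from 2.32 Å before the step to 2.03 Å in the transition structure and to 1.96 Å after the step. Cu4-P2 runs from 2.33 Å before the step to 2.20 Å in the transition state and to 2.23 Å after the step. C5-C1 stands at 1.46 Å in the transition structure, against 1.35 Å before the step and 1.54 Å after the step. C1-B3 is 1.57 Å after the step. The saddle-point length of C1-B3 is left out, as the method fixes it less well. The drawing fixed the direction of addition, the calculation did not choose it, and the direction that puts Cu4 on C1 is not part of this account. No other reactive group of the molecule was examined.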